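How close can somebody come to this step with nothing but the drawing to go on?

Let us take it slowly. What the forecaster could see were the structures, the bonds that change, the level, the medium and what was asked; it could see no number of the calculation. The reaction as drawn is `FC(F)([C@:6](CNC(=O)c1nc(cnc1N)-c1ccc(cc1)CN1CCN(CC1)C(C)C)([CH3:2])[O:3][C:4](=[O:1])C)F>>[O:3]=[C:4](C)[OH:1].c1(C(NC[C:6](=[CH2:2])C(F)(F)F)=O)c(ncc(-c2ccc(CN3CCN(C(C)C)CC3)cc2)n1)N`.

The drawing shows a loss of acetic acid from an acetate.

Look at the reactant. C6 bears the trifluoromethyl group, the acetate oxygen O3, the methyl carbon C2 and a methylene joined to the amide nitrogen. H2 is bonded to C2, and O1 is the carbonyl oxygen on C4. In the products O1-H2 is a new bond, O3-C6 and C2-H2 are lost, C4-O1 drops to a single bond, and C4-O3 and C6-C2 are drawn as double bonds.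

The forecaster reasoned that O1 would reach back and take H2 from C2 as O3-C6 would break. It expected a polarised transition state, with partial positive charge on C6 and partial negative charge on the acetate unit. An ordinary tertiary centre should stabilise that charge well. The forecaster argued that the trifluoromethyl group would strongly destabilise it here. The amide-bearing methylene should add a further penalty. It thought that the fluorines would also strengthen the carbon-oxygen bond. The gas phase should offer no stabilisation of the charge separation. The forecaster concluded that the barrier should lie above that of a simple tertiary acetate, near that of a primary ester or above it.

On geometry, the forecaster expected O3-C6 to be greatly stretched. It reasoned that this bond would be somewhat less ionised than in a plain tertiary case because the cation-like limit would be disfavoured. The forecaster reasoned that the withdrawing group would slightly acidify the hydrogens on C2 and would make the proton transfer more concerted. C2-H2 should then be substantially stretched as well.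

Now to the calculation. The origin of both energies and geometries is OrbMol v2 (a neural network potential). The potential stands in for ωB97M-V/def2-TZVPD. A small network taught on like steps at the potential's target DFT level adjusted the electronic energies and left the geometries unchanged. Barriers count from the minimum at the start of the path, in gas-phase free energy (low modes after Grimme, at 298 K and 1 atm).

Take the height of the step next. The step comes out with a 43.3 kcal/mol barrier. The blind guess of 51.0 kcal/mol for the barrier proved 7.7 kcal/mol too high. The same step carries a 5.1 kcal/mol reaction energy between the minima at either end, where the products lie together as one complex. One starting conformer stands behind the barrier.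

Now look inside the saddle point. GFN2-xTB gave the Wiberg bond orders. The bonds that form or break show an O1-H2 bond order of 0.36 at the saddle, an O3-C6 bond order of 0.30 and a C2-H2 bond order of 0.45. Around C4 and across C6-C2 one finds a C4-O1 bond order of 1.43, a C4-O3 bond order of 1.46 and a C6-C2 bond order of 1.40.

Lengths come next. The computed structures have an O1-H2 distance of 1.32 Å at the saddle point and an O1-H2 distance of 0.97 Å at the product end of the path.

Turn now to the carbon-oxygen bond at C6. The computation returns O3-C6 of length 1.45 Å at the start of the path and an O3-C6 distance of 2.03 Å in the transition state. The guess of 2.25 Å for O3-C6 ended up 0.22 Å too long.

That leaves the bond to the hydrogen on C2. The optimised structures have C2-H2 measuring 1.08 Å at the path's start and a C2-H2 distance of 1.31 Å at the saddle. The forecast of 1.32 Å for C2-H2 lay 0.01 Å too long. Thermal terms were taken from the potential without the correction.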